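`[Ni:1]([CH2:4][CH2:3]c1ccc(-n2c(C(C)(C)C)cc(C(NC(C)(C)CO)=O)n2)nc1)(<-[P:2](C(C)C)(C(C)C)C(C)C)[Br:6]>>[NiH:1]<-1(<-[CH:3](c2cnc(-n3nc(cc3C(C)(C)C)C(=O)NC(CO)(C)C)cc2)=[CH2:4]1)([Br:6])<-[P:2](C(C)C)(C(C)C)C(C)C`. At the far end of this structure a hydroxyl group sits on a methylene carbon, which joins a carbon bearing methyl groups and an amide nitrogen. The amide carbonyl carbon is attached to a pyrazole ring, and that ring holds a tert-butyl group on the carbon next to the nitrogen that links it to a pyridine ring. Another carbon of the pyridine ring carries C3, which holds H3 and is bonded to C4, and C4 is the carbon attached to the metal, Ni1. What happens here is a beta-hydride elimination at nickel. The ligands of Ni1 at the start include triisopropylphosphine and bromide. The origin of both geometries and energies is the neural network potential OrbMol v2. As drawn, Ni1-H3 forms while C3-H3 breaks; C3 joins Ni1 as part of the bound alkene. The complex was taken as a singlet throughout.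

The drawing leaves questions open. Does the metal already hold H3 before the step begins? At the start H3 and C3 are held by Ni1 in an agostic contact that is not drawn. Which atoms stand across the metal from one another? At the start C4 stands across Ni1 from P2, at the end the former H3 from Br6, and no rearranged form was computed. How far does H3 travel on its way to the metal? Ni1-H3 is 1.60 Å in the reactant form, 1.44 Å in the transition state and 1.43 Å in the product form, and C3-H3 is 1.23 Å in the reactant form. What of the carbons that stay behind? Ni1-C3 is 2.10 Å in the reactant form, and in the reactant form Ni1-C4 is 1.89 Å, at the transition state 2.00 Å. C4-C3 is 1.40 Å at the saddle point, against 1.47 Å in the reactant form and 1.36 Å in the product form. Do the other ligands respond? Ni1-P2 goes from 2.25 Å in the reactant form to 2.19 Å at the saddle point and to 2.15 Å in the product form, and Ni1-Br6 measures 2.35 Å at the transition state, against 2.30 Å in the reactant form and 2.37 Å in the product form. The saddle-point length of C3-H3 is left out, as the method fixes it less well.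

What does the step cost? OrbMol v2 aims to copy ωB97M-V/def2-TZVPD, and a small network taught at that level on similar steps corrected its electronic energies. Zero-point energy is missing from the electronic energies, and a hydrogen moves in this step. Gas-phase electronic energy is meant, counted from the starting minimum, unless noted. The step meets a barrier of 1.6 kcal/mol in electronic energy. The path began from one initial conformer. The end lies at 0.2 kcal/mol in electronic energy against the start, which counts as level, and in free energy at 298 K the end lies at 0.5 kcal/mol against the start. Alongside it stands a barrier of 1.5 kcal/mol in free energy (298 K, one atmosphere, low modes after Grimme). Thermal terms were taken from the potential without the correction. How much holds the product form in place? Counting zero-point energy, less than one kcal/mol is left of the reverse barrier, and one barrier of the step, forward or back, lies near the method's error. The other steps of the cycle were not calculated.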